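Take the drawing: `C1COC[C@H]1Oc1cc(cc(c1)[C@@H](C(=O)O)Nc1ccc(/C(N)=N/[H])cc1)[C:3]#[CH:9].c1(ccc([N:4]=[N+:7]=[N-:2])cc1)OC>>[n:7]1[n:4](-c2ccc(OC)cc2)[cH:9][c:3](-c2cc([C@@H](C(=O)O)Nc3ccc(/C(=N/[H])N)cc3)cc(c2)O[C@@H]2COCC2)[n:2]1`. Read left to right, the step is a cycloaddition of an azide to a terminal alkyne that gives the 1,4-triazole.

The substrate carries a terminal alkyne on one of its aryl rings: C3 is bonded to that ring and C9 bears the hydrogen. The anisyl azide has the chain N4, N7, N2, with N4 bonded to the methoxy-bearing ring. In the product, C9-N4 and C3-N2 are new bonds, and the substrate's aryl ring carries the triazole at C3.

The forecaster was given the drawings, the bonds that change, the method and the questions, and no number. The forecaster reasoned that the azide would have to bend at N7 and the alkyne would have to bend away from linearity, and it thought that this distortion would make up most of the barrier. It reasoned that the aryl group would give the alkyne some conjugative stabilisation and no strong polarisation. The forecaster judged that the methoxy group would make the azide a little richer in electrons, and it thought that this would change little with an unactivated partner. The forecaster therefore expected a barrier typical of simple azide and alkyne pairs. It also reasoned that this large, flexible substrate could bind the azide through its aromatic rings, amidine and carboxylic acid. Losing some of that binding at the transition state should push the barrier up slightly.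

On the geometry, the forecaster reasoned that the unhindered terminal N2 would carry the largest orbital lobe, which holds for the azide's LUMO but is wrong for its HOMO, where N4 has the larger lobe. It mistakenly thought that N4 would be less nucleophilic, though the substituted nitrogen is an azide's nucleophilic end, and it also thought that N4 would bear the anisyl ring and would lose more conjugation on bending. It therefore expected a shorter C3-N2 and a longer C9-N4 in the transition state.

OrbMol v2 (a neural network potential) produced the energies and structures. The potential stands in for ωB97M-V with def2-TZVPD. A small network taught on similar steps at the potential's target DFT level corrected geometries and energies alike. The scale is gas-phase electronic energy, from the complex of both partners.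

The calculation arrives at a 30.0 kcal/mol barrier. The blind forecast of 21.0 kcal/mol for the barrier ended up 9.0 kcal/mol too low. For the step as a whole, the energy balance is an energy change of -63.9 kcal/mol, from one end of the path to the other. The barrier counts from a single conformer and arrangement of the partners, and a lower one is not ruled out.

Charges and Wiberg bond orders are from GFN2-xTB. The alkyne and the azide chain show a C9-C3 bond order of 2.54 at the saddle point, an N4-N7 bond order of 1.44 and an N7-N2 bond order of 2.09. The new bonds stand at a C9-N4 bond order of 0.25 and a C3-N2 bond order of 0.24.

For scale, the finished ring bonds measure a C9-N4 distance of 1.35 Å at the product end and a C3-N2 distance of 1.36 Å in the path's last minimum.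

Back at the transition state, the optimised structure has C9-N4 measuring 2.12 Å in the transition structure. The forecast of 2.24 Å for C9-N4 came out 0.12 Å too long. C3-N2 at the saddle point, 2.18 Å, is longer than C9-N4, 2.12 Å. The blind forecast of 2.10 Å for C3-N2 at the saddle lay 0.08 Å too short.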